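In the step `[H]/N=[C:6](/C)[N:5](C)[CH2:7]CO>>C/[N:5]=[CH:7]/CO.[H]/N=[CH:6]\C`, which bonds change, and what does the barrier of this step say for a further step of its class? In the reactant `[H]/N=[C:6](/C)[N:5](C)[CH2:7]CO`, C6 bears a methyl group and a doubly bonded imine nitrogen that carries a hydrogen; N5, bonded to C6, bears a methyl group; and C7, also bonded to N5, is a methylene carbon that holds H7 and a hydroxymethyl group. Sorted by what happens to the bonds, this step stands with steps that start from one molecule, from two public data sets, recomputed at one level, in which likewise a carbon-hydrogen bond forms, a carbon-hydrogen bond breaks, a carbon-nitrogen bond breaks and a carbon-nitrogen single bond becomes a double bond. The sorting looks at the changing bonds and at which of them share an atom, at nothing beyond in the molecule; the members hold up to 10 non-hydrogen atoms. The reactant is an amidine, with N5 as its amino nitrogen. H7 is the atom that changes partners: C7-H7 breaks and C6-H7 forms. In the same step N5-C6 breaks, which parts the molecule in two, and C7-N5 rises to a double bond. At the saddle point the reacting atoms H7, C6, N5 and C7 form a ring of four atoms. Two molecules come out. One product, `C/[N:5]=[CH:7]/CO`, is an imine in which C7 bears one hydrogen and the hydroxymethyl group. The other, `[H]/N=[CH:6]\C`, is an imine in which C6 bears the former H7 in place of N5. Measured from the minimum at the reactant end of the path, the two barriers share one level, B3LYP-D3(BJ)/def2-SVP in the gas phase, which also gave geometries and harmonic frequencies; in this class one molecule passes through the saddle point. The zero-point energy is the vibrational energy left at absolute zero; the saddle point's share less the starting point's is added to the electronic barrier. With zero-point energy the barrier of this step reads 89.6 kcal/mol, in electronic energy 95.5 kcal/mol: they differ by the correction, -5.9 kcal/mol. Counted over 83 of the class's steps, the correction has a median of -4.1 kcal/mol; the middle four fifths reach from -5.1 kcal/mol to -3.6 kcal/mol; the step told here lies under that range. On a further step of the class take 4.1 kcal/mol off the electronic barrier and keep a margin of 1.0 kcal/mol: that held in at least four of five counted steps. Applied here the rule yields 91.4 kcal/mol, the calculation 89.6 kcal/mol; that leaves 1.8 kcal/mol, which is outside the margin.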